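`O=c1o[cH:4][cH:5][cH:6][c:3]1C(F)(F)F.[CH:1]#[CH:8]>>O=C1O[C@H:4]2[CH:5]=[CH:6][C@:3]1(C(F)(F)F)[CH:1]=[CH:8]2`

`O=c1o[cH:4][cH:5][cH:6][c:3]1Cl.[CH:1]#[CH:8]>>O=C1O[C@@H:4]2[CH:5]=[CH:6][C@@:3]1(Cl)[CH:1]=[CH:8]2`

The two reactions shown share their class: either one, taken from left to right as drawn, is a Diels-Alder reaction of a 2-pyrone with an alkyne.

The trifluoromethyl member and the chloro member differ in a single group on C3 of the pyrone ring: a trifluoromethyl group in the one, a chloro group in the other. The left-hand side of each reaction holds two molecules, the substituted pyrone and ethyne, whose carbon atoms are C1 and C8. The right-hand side holds one molecule, a bicyclic lactone. It has two bonds that the left-hand side lacks, C3-C1 and C4-C8, and these are the same in both members. No bond between two atoms is gone on the right-hand side. C1-C8 passes from a triple bond to a double bond, C3-C6 and C5-C4 drop to single bonds, and C6-C5 rises to a double bond. The carbonyl carbon and the ring oxygen now form a two-atom bridge between C3 and C4. The changed group stands directly on C3 on both sides, so it sits on an atom whose bonds change: on the left-hand side C3 is a ring carbon double-bonded to C6, and on the right-hand side it is a bridgehead carrying the new bond to C1. C4, the other bridgehead, lies further off from the group, linked to C3 through C5 and C6.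

Reactants and products keep the structures optimised at B3LYP-D3(BJ)/def2-SVP, at whichever level their energy is computed; either member's reaction energy is a difference between the separate, relaxed molecules of the two sides: right-hand side less left-hand side; two reaction energies within 1.0 kcal/mol of each other are too close to call; otherwise the more negative one is named as the lower; the reaction energies compared are electronic ones, for the gas phase.

At B3LYP/def2-SVP the reaction energy of the trifluoromethyl member is -31.8 kcal/mol and that of the chloro member -30.1 kcal/mol; the trifluoromethyl member's reaction energy is the lower of the two, by 1.7 kcal/mol.

At B3LYP-D3(BJ)/def2-SVP, -38.8 kcal/mol is computed as the reaction energy of the trifluoromethyl member, -36.8 kcal/mol as that of the chloro member; the difference comes to 2.0 kcal/mol, and the lower value belongs to the trifluoromethyl member.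

Subtracting the trifluoromethyl member's reaction energy from the chloro member's gives the energy of a formal exchange: the chloro member's reaction forwards, the trifluoromethyl member's backwards.

Between B3LYP/def2-SVP and B3LYP-D3(BJ)/def2-SVP the shifts in reaction energy are -7.0 kcal/mol for the trifluoromethyl member, -6.7 kcal/mol for the chloro member; that takes the difference from +1.7 kcal/mol to +2.0 kcal/mol: a change of 0.3 kcal/mol.

The count for this class covers 550 pairs built from 320 reactions: signs aside, the median is 8.9 kcal/mol for a reaction energy's shift and 1.2 kcal/mol for a difference's change, and 2.3 kcal/mol bounds the change in eight pairs out of ten; 433 pairs can be ranked at B3LYP/def2-SVP, and at B3LYP-D3(BJ)/def2-SVP the ranking is unchanged in 377, reversed in 4 and lost, as too close, in 52; the pairs counted for the class include this pair.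

In the case of one more pair from this class, the difference at B3LYP/def2-SVP serves as the estimate at B3LYP-D3(BJ)/def2-SVP, to within 2.3 kcal/mol eight times out of ten; in 377 of the 433 ranked pairs the lower member stays the same; a difference changes by 1.2 kcal/mol in the median, a reaction energy on its own shifts by 8.9 kcal/mol: at least twice as much; the counts compare one setting with the other and give no verdict on either level.

This pair: a change of 0.3 kcal/mol in the difference, within the 2.3 kcal/mol that covers eight pairs in ten; at B3LYP/def2-SVP as at B3LYP-D3(BJ)/def2-SVP, the lower reaction energy belongs to the trifluoromethyl member.

How often such an estimate holds was counted on some computed cases of the class; for further cases it may hold less often.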